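Study note, one step to keep in my head: `C[C:8]#[N+:1][CH2-:7].COC[C:3](C)=[CH2:4]>>COC[C@:3]1(C)[C:8](C)=[N:1][CH2:7][CH2:4]1`.

The forecaster thought of a dipole adding across a carbon-carbon double bond to give a five-membered cyclic imine.

The step drawn here, read from left to right, is a 1,3-dipolar cycloaddition of a nitrile ylide to an alkene.

Partner A is `[CH2-:7][N+:1]#[C:8]C`, which bears N1, C7 and C8, and partner B is `[CH2:4]=[C:3](C)COC`, which bears C3 and C4.

Reading the drawing slowly helps here. Partner A has N1 in the middle, with C7 on one side and C8 on the other. C7 is a methylene end with the formal negative charge, N1 carries the formal positive charge, and C8 bears a methyl group. In partner B, C4 is the bare methylene end of the double bond. C3 is the other end, and it bears a methyl group and a methoxymethyl group. Two bonds form, C8-C3 and C7-C4, and a five-membered ring closes. C3-C4 drops to a single bond. In the product N1 is double-bonded to C8, and C3 is bound to four carbons.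

The forecaster judged partner A to be electron-rich. It reasoned, probably mistakenly, that the high-lying occupied orbital of that partner would be concentrated on C7; in a simple nitrile ylide that orbital is usually at least as large on the nitrile carbon, C8. On the forecaster's premise, that orbital should then reach toward C4, which was expected to carry the larger coefficient of the empty orbital of partner B. The forecaster reasoned that C4 would also be the easier end to approach. C8-C3 should be the harder bond to make. The forecaster argued that C3 would become quaternary in that bond and that the methyl group on C8 would add to the trouble. The forecaster concluded that C7-C4 would be the shorter contact at the transition state and that C8-C3 would be noticeably longer.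

For the position of that transition state the forecaster reasoned that two strong sigma bonds would replace weaker pi bonds. It also reasoned that the charge separation of the dipole would be quenched. A step that exothermic should have an early transition state. For the barrier the forecaster reasoned that the alkyl groups on the alkene would raise its empty orbital. It thought that the substitution at C3 would add to the barrier as well. From those points the forecaster inferred a single figure for the barrier on the electronic surface.

On to the calculation. The path has a single stage. The saddle point on it has a single imaginary frequency of 320i cm-1.

The optimised structure has C8-C3 at 2.43 Å at the transition state; the forecast of 2.65 Å for C8-C3 is 0.22 Å longer than the calculated value. The second new contact comes in with C7-C4 at 2.49 Å; the forecast of 2.25 Å for C7-C4 is 0.24 Å shorter than the calculated value. C8-C3 at the transition state, 2.43 Å, is shorter than C7-C4, 2.49 Å. The blind forecast that C7-C4 would be the shorter contact does not hold. For comparison, the finished ring has C8-C3 at 1.54 Å at the product end of the path and C7-C4 at 1.54 Å.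

A note on terms before going on: by bond order is meant the Wiberg bond order in the IAO basis, at B3LYP-D3(BJ)/def2-SVP. The two new contacts carry a C8-C3 bond order of 0.21 at the transition state and a C7-C4 bond order of 0.24. Inside the partners the same structure has a C3-C4 bond order of 1.65 and a C7-N1 bond order of 1.44.

How far have the new bonds come? C8-C3 stands at 22% of its change in bond order, and C7-C4 stands at 24% of its change in bond order. C7-C4 and C8-C3 are about equally far along at the transition state, and the calculation adds a synchronicity of 0.96 at the transition state. How is the stretching shared in the imaginary mode? C8-C3 makes up 32% of the stretching of the two forming bonds in the imaginary mode, and C7-C4 makes up 68% of the stretching of the two forming bonds in the imaginary mode.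

The two forming bonds have made 23% of their change in bond order on average at the transition state. The blind forecast that the transition state would be early holds: this is an early transition state.

Energies next, with the convention written down once: unless something else is named, an energy here is an electronic energy at ωB97M-V/def2-TZVP on geometries from B3LYP-D3(BJ)/def2-SVP in the gas phase and a barrier is counted from the separated molecules. Across the whole step the calculation has a reaction energy of -77.5 kcal/mol at ωB97M-V/def2-TZVP//B3LYP-D3(BJ)/def2-SVP in the gas phase, in electronic energy, between the separate, relaxed molecules of the two sides.

Now the cost of reshaping the two partners. The electronic distortion energy of partner B at B3LYP-D3(BJ)/def2-SVP in the gas phase, 5.6 kcal/mol, is smaller than that of partner A, 10.8 kcal/mol. The 10.8 kcal/mol of electronic energy to distort partner A, the 5.6 kcal/mol of electronic energy to distort partner B and the electronic interaction energy of -12.0 kcal/mol between them add up to the barrier of 4.4 kcal/mol in electronic energy above the separated molecules at B3LYP-D3(BJ)/def2-SVP in the gas phase.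

The height to remember for this step is a barrier of 7.3 kcal/mol at ωB97M-V/def2-TZVP//B3LYP-D3(BJ)/def2-SVP in the gas phase, in electronic energy, above the separated molecules; the blind forecast of 9.0 kcal/mol for the barrier in electronic energy above the separated molecules at ωB97M-V/def2-TZVP//B3LYP-D3(BJ)/def2-SVP in the gas phase lies 1.7 kcal/mol over the calculated value and counts as a hit.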